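`[CH2:2]=[N+:8]=[N-:9].COC[C:1]#[CH:5]`

I start with what sits on the reacting atoms. One partner is diazomethane: C2 carries two hydrogens, N8 is the central nitrogen, and N9 is the terminal one. The other partner is an alkyne. C1 carries the methoxymethyl group and C5 carries one hydrogen, so the two alkyne carbons are different.

I write the step down: `[CH2:2]=[N+:8]=[N-:9].COC[C:1]#[CH:5]>>COC[C:1]1=[CH:5][N:9]=[N:8][CH2:2]1`.

The step drawn here, read from left to right, is a 1,3-dipolar cycloaddition of a diazo compound to an alkyne.

I read the bonds off the drawing. C2-C1 forms. N9-C5 forms. C2-N8 drops to a single bond, and C1-C5 drops from a triple to a double bond. The product ring holds C1, C5, N9, N8 and C2, so it has five atoms.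

Now my real question. How high is the barrier? And which barrier do I mean, when one saddle point can carry several correct numbers? What does each change of energy kind do to the number? What does each change of level do?

I fix my reference before I quote anything. The setting, unless another is named: electronic energy, ωB97M-V/def2-TZVP//B3LYP-D3(BJ)/def2-SVP, the gas phase, with a barrier measured from the separated molecules.

So the climb to the saddle point comes out as a 16.0 kcal/mol barrier in electronic energy above the separated molecules at ωB97M-V/def2-TZVP//B3LYP-D3(BJ)/def2-SVP in the gas phase.

I take the kinds of energy one at a time. With zero-point energy included, I have a 17.5 kcal/mol barrier in electronic energy with zero-point energy above the separated molecules at ωB97M-V/def2-TZVP//B3LYP-D3(BJ)/def2-SVP in the gas phase.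

Enthalpy is next, and for it I get a 16.7 kcal/mol barrier in enthalpy above the separated molecules at ωB97M-V/def2-TZVP//B3LYP-D3(BJ)/def2-SVP in the gas phase.

What comes next is the activation quantity that enters a rate: the thermodynamic potential of the saddle point minus that of the reactants in their standard state.

The harmonic treatment gives a 28.5 kcal/mol barrier in free energy (harmonic, 1 atm) above the separated molecules at ωB97M-V/def2-TZVP//B3LYP-D3(BJ)/def2-SVP in the gas phase.

I switch the treatment of the low modes and get a 28.9 kcal/mol barrier in free energy (low modes after Grimme, 1 atm) above the separated molecules at ωB97M-V/def2-TZVP//B3LYP-D3(BJ)/def2-SVP in the gas phase.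

Last comes the standard state. The harmonic treatment now gives a 26.6 kcal/mol barrier in free energy (harmonic, 1 M) above the separated molecules at ωB97M-V/def2-TZVP//B3LYP-D3(BJ)/def2-SVP in the gas phase.

The low-mode treatment on that same state gives a 27.0 kcal/mol barrier in free energy (low modes after Grimme, 1 M) above the separated molecules at ωB97M-V/def2-TZVP//B3LYP-D3(BJ)/def2-SVP in the gas phase.

I go back to electronic energy and vary the level. Keeping the structures of the saddle point and of the minima on both sides as B3LYP-D3(BJ)/def2-SVP gave them, the barrier in electronic energy above the separated molecules in the gas phase is 12.7 kcal/mol at B3LYP-D3(BJ)/def2-SVP, 13.8 kcal/mol at M06-2X/6-31G(d), 15.5 kcal/mol at ωB97X-D/def2-SVP, 17.7 kcal/mol at ωB97X-D/def2-TZVP and 16.0 kcal/mol at ωB97M-V/def2-TZVP.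

I take each level against the one that made the geometries. For the first one, from B3LYP-D3(BJ)/def2-SVP to M06-2X/6-31G(d)//B3LYP-D3(BJ)/def2-SVP the barrier, counted from the separated molecules, rises by 1.1 kcal/mol; both barriers are in electronic energy in the gas phase.

I move on to the next functional. Here, from B3LYP-D3(BJ)/def2-SVP to ωB97X-D/def2-SVP//B3LYP-D3(BJ)/def2-SVP the barrier, counted from the separated molecules, rises by 2.8 kcal/mol; both barriers are in electronic energy in the gas phase.

I keep that functional and change the basis. Now, from B3LYP-D3(BJ)/def2-SVP to ωB97X-D/def2-TZVP//B3LYP-D3(BJ)/def2-SVP the barrier, counted from the separated molecules, rises by 5.0 kcal/mol; both barriers are in electronic energy in the gas phase.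

Where does the step lead?

The path delivers a reaction energy of -52.0 kcal/mol in electronic energy between the minima at the two ends of the path at B3LYP-D3(BJ)/def2-SVP in the gas phase.

The step yields a reaction energy of -54.4 kcal/mol in electronic energy between the minima at the two ends of the path at ωB97M-V/def2-TZVP//B3LYP-D3(BJ)/def2-SVP in the gas phase.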